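Which bonds have to be made, and which have to change, in `CN(C)C(=O)[CH:1]=[N+:3]=[N-:2].C[C:7]#[C:9]C(F)F>>CN(C)C(=O)[C@@H:1]1[N:3]=[N:2][C:7](C)=[C:9]1C(F)F`? C1-C9 and N2-C7 are the two that form. C1 joins C9, the carbon bearing the difluoromethyl group, and N2 joins C7, the carbon bearing the methyl group. C1-N3 drops to a single bond. C9-C7 is drawn triple in `C[C:7]#[C:9]C(F)F` and double in `C[C:7]1=[C:9](C(F)F)[C@H:1](C(=O)N(C)C)[N:3]=[N:2]1`. As drawn, C1, N3, N2, C7 and C9 make up a five-membered ring in that product, with the dimethylamide group on C1.

As drawn, from left to right, this step is a 1,3-dipolar cycloaddition of a diazo compound to an alkyne.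

What has to be known about the calculation before any number is trusted? The saddle point and the minima on both sides were optimised at B3LYP-D3(BJ)/def2-SVP, and every other level here is a single point on those geometries. In the transition state the amide carbonyl group is s-trans to the C1-N3 bond, and the reacting atoms are in a ring of five atoms. Two questions stay open. How far does the barrier shift at each other level? And where does each barrier then stand?

A sceptic also asks what each energy is counted from. The setting, unless another is named: electronic energy, B3LYP-D3(BJ)/def2-SVP, the gas phase, with a barrier measured from the complex of the two partners.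

Two of the other levels share one functional and differ in basis set. For the first of them, from B3LYP-D3(BJ)/def2-SVP to M06-2X/6-311+G(d,p)//B3LYP-D3(BJ)/def2-SVP the barrier, counted from the complex of the two partners, rises by 2.7 kcal/mol; both barriers are in electronic energy in the gas phase. For the second, from B3LYP-D3(BJ)/def2-SVP to M06-2X/6-31G(d)//B3LYP-D3(BJ)/def2-SVP the barrier, counted from the complex of the two partners, rises by 1.7 kcal/mol; both barriers are in electronic energy in the gas phase.

The remaining two levels share a different functional, and the same question goes to each. With the first of this pair, from B3LYP-D3(BJ)/def2-SVP to ωB97X-D/6-311+G(d,p)//B3LYP-D3(BJ)/def2-SVP the barrier, counted from the complex of the two partners, rises by 2.9 kcal/mol; both barriers are in electronic energy in the gas phase. With the second, from B3LYP-D3(BJ)/def2-SVP to ωB97X-D/def2-SVP//B3LYP-D3(BJ)/def2-SVP the barrier, counted from the complex of the two partners, rises by 2.6 kcal/mol; both barriers are in electronic energy in the gas phase.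

A shift leaves open where a number actually stands, so what are the barriers themselves? One set of structures, the saddle point and the minima on both sides as optimised at B3LYP-D3(BJ)/def2-SVP, gives a barrier in electronic energy above the complex of the two partners in the gas phase of 21.5 kcal/mol at B3LYP-D3(BJ)/def2-SVP, 24.2 kcal/mol at M06-2X/6-311+G(d,p), 23.2 kcal/mol at M06-2X/6-31G(d), 24.4 kcal/mol at ωB97X-D/6-311+G(d,p) and 24.1 kcal/mol at ωB97X-D/def2-SVP.

What remains is the distance in energy between the two ends of the path, asked level by level in the same order. The geometry's own level assigns the step a -46.0 kcal/mol reaction energy at B3LYP-D3(BJ)/def2-SVP in the gas phase, in electronic energy, between the minima at the two ends of the path. The first pair of single points assigns it a -46.6 kcal/mol reaction energy at M06-2X/6-311+G(d,p)//B3LYP-D3(BJ)/def2-SVP in the gas phase, in electronic energy, between the minima at the two ends of the path and a -51.7 kcal/mol reaction energy at M06-2X/6-31G(d)//B3LYP-D3(BJ)/def2-SVP in the gas phase, in electronic energy, between the minima at the two ends of the path. The second pair assigns it a -49.8 kcal/mol reaction energy at ωB97X-D/6-311+G(d,p)//B3LYP-D3(BJ)/def2-SVP in the gas phase, in electronic energy, between the minima at the two ends of the path and a -53.1 kcal/mol reaction energy at ωB97X-D/def2-SVP//B3LYP-D3(BJ)/def2-SVP in the gas phase, in electronic energy, between the minima at the two ends of the path.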